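`CCC[C:2]#[N+:3][S-:8].c1coc([CH:5]=[CH2:9])c1`

What is the barrier of the step below in two kinds of calculation, where does the step stand in its class, and what allowance does a next step of that class need?

A propyl group sits on C2 of the nitrile sulfide, and a furan ring sits on C5 of the alkene, joined through the ring carbon next to the ring oxygen. The step as drawn is `CCC[C:2]#[N+:3][S-:8].c1coc([CH:5]=[CH2:9])c1>>CCC[C:2]1=[N:3][S:8][CH2:9][C@H:5]1c1ccco1`. The step drawn here, read from left to right, is a 1,3-dipolar cycloaddition of a nitrile sulfide to an alkene.

The dipole, `CCC[C:2]#[N+:3][S-:8]`, is a chain of three atoms: C2 carries the propyl group and is triply bonded to N3, and N3 is bonded to the terminal sulfur S8. N3 bears a formal positive charge and S8 a formal negative charge. The alkene, `c1coc([CH:5]=[CH2:9])c1`, has two carbons joined by a double bond: C5 carries one hydrogen and the furan ring, and C9 is a methylene end with two hydrogens. The furan ring and the propyl chain keep all their own bonds as drawn.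

Two bonds form in this step, and each joins an end of the three-atom chain to an alkene carbon. C2-C5 forms between the carbon end of the dipole and the substituted alkene carbon. S8-C9 forms between the sulfur end and the methylene end. C5-C9 drops to a single bond. C2-N3, a triple bond as drawn in the dipole, is a double bond as drawn in the product.

The product, `CCC[C:2]1=[N:3][S:8][CH2:9][C@H:5]1c1ccco1`, has a new five-membered ring that holds one sulfur, one nitrogen and three carbons. The formal charges of the dipole are gone, and C5, which bears one hydrogen and the furan ring, is a stereocentre as drawn.

Barriers from the separated molecules, in electronic energy, in the gas phase, on geometries optimised at B3LYP-D3(BJ)/def2-SVP. This step's barrier reads 3.1 kcal/mol at B3LYP-D3(BJ)/def2-SVP and 7.2 kcal/mol at ωB97M-V/def2-TZVP, a move by +4.1 kcal/mol. The class's own record, 453 steps computed alike: a median move of +5.1 kcal/mol, eight of ten from +4.1 kcal/mol to +6.2 kcal/mol: this step lies at the lower edge of that span. A next step of this class computed alike: its barrier at B3LYP-D3(BJ)/def2-SVP plus the class's median, give or take 1.1 kcal/mol, is what to expect at ωB97M-V/def2-TZVP: it held in eight of ten or more of these steps. This step's own sum, 8.2 kcal/mol, misses its barrier at ωB97M-V/def2-TZVP by 1.0 kcal/mol: within the allowance.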